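How does the aryl ring get from oxygen over to sulfur in this molecule, and how high is the climb?

Good question; let us take it slowly, and begin at the reactant end of the path, with the molecule as drawn: `C[C:7](=[S:8])[O:1][c:9]1cccc(C2CCC2)c1`. Here C7 carries a methyl group, a double bond to S8 and a single bond to O1. O1 in turn is joined to C9, a carbon of the benzene ring. That benzene ring also bears a cyclobutyl group, a ring of four carbons.

Now set the two sides next to each other: `C[C:7](=[S:8])[O:1][c:9]1cccc(C2CCC2)c1>>C[C:7]([S:8][c:9]1cccc(C2CCC2)c1)=[O:1]`. The step drawn here, read from left to right, is a 1,3 shift of an aryl group from oxygen to sulfur in O-aryl thiono compounds. Compare them atom by atom. C9-O1 breaks and C9-S8 forms, so C9 trades O1 for S8 as its partner outside the ring. O1 and S8 both stay on C7, so the aryl group crosses a chain of three atoms, O1, C7 and S8. Across that chain, C7-S8 drops to a single bond and O1-C7 rises to a double bond. The methyl group and the cyclobutyl group keep their bonds on both sides.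

To read the path, keep two conventions in mind: unless something else is named, barriers are counted from the minimum at the reactant end of the path and given in electronic energy, in the gas phase, at B3LYP-D3(BJ)/def2-SVP, and the charges are IAO charges and the bond orders are of Wiberg's kind, in the IAO basis.

What are the distances from C9 to S8 and to O1 along the way? The point at 26% of the stretch of the path in which the bonds change has an electronic energy at B3LYP-D3(BJ)/def2-SVP in the gas phase of 33.2 kcal/mol above the minimum at the reactant end of the path, with 2.43 Å for C9-S8 (bond order 0.22), 1.66 Å for C9-O1 (0.73).

Where does the transition state lie? The transition state is reached at 48% of the stretch of the path in which the bonds change.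

How far have the bond changes come there? Judged by how far the bond changes have come at the transition state, 53% on average (under 40% early, over 60% late), the transition state is central; the per cent of the stretch says where it lies on the way, which is another measure.

How high does that transition state stand? The calculation gives a 42.0 kcal/mol barrier in electronic energy above the minimum at the reactant end of the path at B3LYP-D3(BJ)/def2-SVP in the gas phase. Beside it stands a 44.1 kcal/mol barrier in electronic energy above the minimum at the reactant end of the path at ωB97M-V/def2-TZVP//B3LYP-D3(BJ)/def2-SVP in the gas phase. The path runs in one stage.

And on the far side of the transition state, what do the same two distances from C9 show? The point at 76% of the stretch of the path in which the bonds change has an electronic energy at B3LYP-D3(BJ)/def2-SVP in the gas phase of 30.1 kcal/mol above the minimum at the reactant end of the path, with 2.13 Å for C9-S8 (bond order 0.85), 2.12 Å for C9-O1 (0.11).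

From the point at 76% of that stretch the energy has 40.9 kcal/mol yet to fall to the minimum at the product end of the path. The full step has a reaction energy that comes to -10.8 kcal/mol in electronic energy between the minima at the two ends of the path at B3LYP-D3(BJ)/def2-SVP in the gas phase.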